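Which groups sit on the reacting atoms? In `FC(F)n1ncnn1` and `c1cncc(-n2ncnn2)c1` a five-membered ring of four nitrogens and one carbon carries one substituent, and that substituent stands on a ring nitrogen. The labelled reaction of the difluoromethyl member is `FC(F)[n:4]1[n:6][cH:8][n:7][n:5]1>>FC(F)[N-:4][N+:6]#[CH:8].[N:7]#[N:5]`. Reading round the ring gives N4, N6, C8, N7 and N5, with N5 joined back to N4. C8-N7 and N4-N5 break, and N5 and N7 leave as dinitrogen. N6 stays bound to N4 and to C8.

What differs between the two members? Only the group on N4: a difluoromethyl group in one, a 3-pyridyl group in the other. That group sits directly on an atom that loses a bond in the step.

What should the group do? The forecaster reasoned that N4 would gain anionic character along the path. It reasoned that the 3-pyridyl ring would accept this charge through conjugation with the lone pair developing on N4. The difluoromethyl group should help by induction and by weak donation into its carbon-fluorine antibonding orbitals, and that should stabilise N4 less. The forecaster expected the difference to be largest at the transition state and the product. The forecaster expected the 3-pyridyl member to have the lower barrier, and it guessed a size for the gap.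

The level is ωB97M-V/def2-TZVP//B3LYP-D3(BJ)/def2-SVP in the gas phase, the energies are given in electronic energy and a barrier is counted from the reactant at its lowest located minimum, unless something else is named. The blind forecast that the 3-pyridyl member would have the lower barrier does not hold: the barrier in electronic energy above the reactant at its lowest located minimum at ωB97M-V/def2-TZVP//B3LYP-D3(BJ)/def2-SVP in the gas phase for the difluoromethyl member, 43.4 kcal/mol, is lower than that for the 3-pyridyl member, 47.1 kcal/mol. On the size of the gap, the blind forecast of 3.0 kcal/mol for the gap by which the 3-pyridyl member would lie below the other, both barriers taken in electronic energy above the reactant at its lowest located minimum at ωB97M-V/def2-TZVP//B3LYP-D3(BJ)/def2-SVP in the gas phase, came out 6.7 kcal/mol too large. From member to member, the barrier in electronic energy above the reactant at its lowest located minimum at ωB97M-V/def2-TZVP//B3LYP-D3(BJ)/def2-SVP in the gas phase of the 3-pyridyl member lies 3.7 kcal/mol above that of the difluoromethyl member.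

What do the two transition states look like? The bond orders are of Wiberg's kind, in the IAO basis and the charges are IAO charges, at B3LYP-D3(BJ)/def2-SVP. The transition state is late in both members. The varied group stands on N4, and N4-N5 starts from that atom. C8-N7 is the other bond that breaks. For these two bonds, and for the two nitrogens that leave, the two members are about the same in the share of its change in bond order that C8-N7 has made, the share of its change in bond order that N4-N5 has made, the charge on N5 and the charge on N7, all at the transition state.

What differs sits on N4 itself: the charge on N4 at the transition state of the 3-pyridyl member, -0.18 e, is more positive than that at the transition state of the difluoromethyl member, -0.25 e. The ring carbon appears as C8 with a charge of -0.04 e at the transition state of the difluoromethyl member, and as C8 with a charge of -0.06 e at the transition state of the 3-pyridyl member.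

Where does each step end? The reaction energy in electronic energy between the separate, relaxed molecules of the two sides at ωB97M-V/def2-TZVP//B3LYP-D3(BJ)/def2-SVP in the gas phase for the 3-pyridyl member, 21.1 kcal/mol, is higher than that for the difluoromethyl member, 16.3 kcal/mol.

One question remains: what does the method that supplied the geometries give for the barriers? For that method, the barrier in electronic energy above the reactant at its lowest located minimum at B3LYP-D3(BJ)/def2-SVP in the gas phase for the difluoromethyl member, 37.8 kcal/mol, is lower than that for the 3-pyridyl member, 39.2 kcal/mol.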